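Read the two reactants as drawn, `C[C:7](=O)[N:1](O)[C:6](C)=[CH2:3]` and `C[C:6](=[CH2:3])[N:1](O)[C:7](N)=O`. In both, the nitrogen N1 bears a hydroxy group, a carbonyl carbon C7 and the alkene carbon C6. C6 bears a methyl group and is double-bonded to the methylene carbon C3. In the products, `C[C:7](=O)[CH2:3]/[C:6](C)=[N:1]\O` and `C/[C:6]([CH2:3][C:7](N)=O)=[N:1]/O`, the carbonyl carbon sits on C3, and N1 is double-bonded to C6. So N1-C7 breaks and C7-C3 forms, while N1-C6 rises to a double bond and C6-C3 drops to a single bond. The four reacting atoms make a ring of four at the transition state. The one thing changed is the second group on C7, methyl in one member and amino in the other. It stands directly on the carbon that gives up one bond and takes on another.

From the structures alone, the forecaster reasoned that an amino group on C7 would feed its lone pair into the carbonyl alongside N1. It mistakenly thought that this would give N1-C7 some double-bond character and that the bond would then resist stretching; in fact the amino group's donation competes with N1's and lessens that character. The forecaster argued that the same donation would make C7 a weaker electrophile, so that the new bond to C3 would return less stabilisation at the saddle point. A methyl group, in the forecaster's view, would donate only weakly and would leave C7 an ordinary amide carbonyl. The forecaster judged that the product side would offset none of this. It therefore expected the methyl member to have the lower barrier, with a clear gap to the amino member.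

To put energies on this: what follows is electronic energy at B3LYP-D3/TZVP in the gas phase wherever nothing else is named, with each barrier counted from the reactant as the data set optimised it on its own. The energies are the RGD1 data set's own, at B3LYP-D3/TZVP; the set assigned each saddle point to its reaction with a trained classifier and reports no path followed from any of them at a DFT level; bond orders and charges are ours, at B3LYP-D3(BJ)/def2-SVP on the data set's geometries. As to which member comes out below the other: the blind forecast that the methyl member would have the lower barrier holds: the barrier in electronic energy at B3LYP-D3/TZVP in the gas phase (above the reactant as the data set optimised it on its own) for the amino member, 62.6 kcal/mol, is higher than that for the methyl member, 57.9 kcal/mol. Side by side, the barrier in electronic energy at B3LYP-D3/TZVP in the gas phase (above the reactant as the data set optimised it on its own) of the amino member lies 4.7 kcal/mol above that of the methyl member. The blind forecast of 4.0 kcal/mol for the gap by which the methyl member would lie below the other, both barriers taken in electronic energy at B3LYP-D3/TZVP in the gas phase (above the reactant as the data set optimised it on its own), came out 0.7 kcal/mol too small, which counts as a hit.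

Now the two saddle points, one bond at a time. A word on the measures: the charges are IAO charges and the bond orders are of Wiberg's kind, in the IAO basis, at B3LYP-D3(BJ)/def2-SVP on the data set's geometries. The varied group stands on C7, and the bond that C7 gives up is N1-C7. The optimised structure of the methyl member has 2.34 Å for C7-C3 and 2.19 Å for N1-C7 at the transition state of the methyl member. For the amino member the calculation finds 2.43 Å for C7-C3 and 2.20 Å for N1-C7 at the transition state of the amino member. In short, the two members are about the same in the N1-C7 distance and the charge on C3, all at the transition state. On how far the two bonds have come: at the transition state of the methyl member, C7-C3 is less advanced than N1-C7, and N1-C7 is further along than C7-C3 at the transition state of the amino member. On where the saddle points stand between the two sides, the transition state is central in both members.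

The charges on the two atoms of the breaking bond come next. At the carbonyl carbon, the charge on C7 at the transition state of the amino member, 0.51 e, is more positive than that at the transition state of the methyl member, 0.43 e. At the nitrogen, the charge on N1 at the transition state of the methyl member, -0.24 e, is more positive than that at the transition state of the amino member, -0.27 e.

The two product sides are set apart as well: the reaction energy in electronic energy at B3LYP-D3/TZVP in the gas phase (between the molecules of the two sides, each as the data set optimised it on its own) for the amino member, -14.6 kcal/mol, is lower than that for the methyl member, -5.7 kcal/mol.

That leaves the forming bond, where the two structures differ in length: C7-C3 at the transition state of the amino member, 2.43 Å, is longer than that bond at the transition state of the methyl member, 2.34 Å. How does that distance go with the barrier in this pair? In this pair the lower barrier in electronic energy at B3LYP-D3/TZVP in the gas phase goes with the shorter C7-C3 distance at the transition state.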